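Which groups sit on the atoms that react in `C[C@H:2]1[CH:1]=[C:3](c2c(F)c(F)c(F)c(F)c2F)[O:9]1`? C2 carries a methyl group and a hydrogen. C1 carries one hydrogen. C3 carries the pentafluorophenyl group. O9 has no substituent and links C2 to C3.

How large is the ring that holds them? It has four members, one oxygen and three carbons. Its one drawn double bond joins C1 to C3, and the oxygen is bonded to that alkene at C3, which makes the reactant a cyclic enol ether.

What does the whole step look like as drawn? Here it is: `C[C@H:2]1[CH:1]=[C:3](c2c(F)c(F)c(F)c(F)c2F)[O:9]1>>C/[CH:2]=[CH:1]/[C:3](c1c(F)c(F)c(F)c(F)c1F)=[O:9]`.

As drawn, from left to right, this step is a four-electron ring opening of a 2H-oxete.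

What stands on the other side? The product `C/[CH:2]=[CH:1]/[C:3](c1c(F)c(F)c(F)c(F)c1F)=[O:9]` is an open-chain ketone. Its carbonyl carbon C3 bears O9, the pentafluorophenyl group and C1. The chain runs on from C1 to C2 and ends in the methyl group.

Which bonds differ between the two sides? O9-C2 breaks. No new connection appears, because every pair of atoms bonded in the product is already bonded in the reactant. Three bonds change their drawn order instead: C1-C2 rises to a double bond, O9-C3 rises to a double bond, and C3-C1 drops to a single bond.

What becomes of the stereochemistry? C2 is drawn as a stereocentre in the reactant, and the product has no stereocentre. The product's alkene is drawn trans instead, with the methyl group on C2 and the carbonyl carbon C3 on C1 on opposite sides of C1-C2.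

A reaction energy is the difference between the reactant and the product, each at its lowest located minimum; all energies are electronic energies in the gas phase; one set of geometries, optimised at B3LYP-D3(BJ)/def2-SVP, serves both levels.

From B3LYP-D3(BJ)/def2-SVP to B3LYP-D3(BJ)/def2-TZVP this step's reaction energy goes from -24.8 kcal/mol to -25.7 kcal/mol: the reaction energy shifts by -0.9 kcal/mol.

In this class, with 319 steps counted, the median shift is -0.9 kcal/mol, with eight of ten between -1.8 kcal/mol and -0.1 kcal/mol; this step is among those counted and lies inside that span.

Given a further step of the class, the class's rule gives its reaction energy at B3LYP-D3(BJ)/def2-TZVP as the one at B3LYP-D3(BJ)/def2-SVP less 0.9 kcal/mol; the margin is 0.9 kcal/mol, that span's farthest reach from its median; that margin is on the change of level alone.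

Worked on this step, -24.8 kcal/mol less 0.9 kcal/mol makes -25.7 kcal/mol: the value at B3LYP-D3(BJ)/def2-TZVP, to the tenth.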